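`CC(=O)[CH:9]=[N+:4]=[N-:7].COC(=O)[C:1]#[N:5]`

C9 carries an acetyl group and one hydrogen, and it is the carbon end of the diazo unit C9, N4, N7. C1 carries the methyl ester group and is triple-bonded to N5. The reaction as drawn: `CC(=O)[CH:9]=[N+:4]=[N-:7].COC(=O)[C:1]#[N:5]>>COC(=O)[C:1]1=[N:5][N:7]=[N:4][C@H:9]1C(C)=O`. As drawn, from left to right, this step is a 1,3-dipolar cycloaddition of a diazo compound to a nitrile. Two bonds form, C9-C1 and N7-N5, and a five-membered ring closes through C1, N5, N7, N4 and C9. C9-N4 drops to a single bond. C1-N5 is drawn triple on the left and double on the right. The acetyl group stays on C9 and the ester group stays on C1, and these two carbons are now neighbours in the ring.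

How high is the climb to the saddle point of this step? What number stands for "the barrier" once the bare electronic energy gives way to the other kinds of energy? And where does the step end up?

Ground rule for these notes: the level is ωB97M-V/def2-TZVP//B3LYP-D3(BJ)/def2-SVP in the gas phase and the energies are given in electronic energy, unless something else is named; a barrier is counted from the separated molecules. The calculation puts this saddle point at an 18.7 kcal/mol barrier in electronic energy above the separated molecules at ωB97M-V/def2-TZVP//B3LYP-D3(BJ)/def2-SVP in the gas phase.

Now the other kinds of energy, one at a time. Zero-point energy is the opening correction. Going from electronic energy to electronic energy with zero-point energy at B3LYP-D3(BJ)/def2-SVP in the gas phase moves the barrier, counted from the separated molecules, by 0.9 kcal/mol, which counts as about the same. The same saddle point then carries a 19.6 kcal/mol barrier in electronic energy with zero-point energy above the separated molecules at ωB97M-V/def2-TZVP//B3LYP-D3(BJ)/def2-SVP in the gas phase.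

Next, going from electronic energy to enthalpy at B3LYP-D3(BJ)/def2-SVP in the gas phase moves the barrier, counted from the separated molecules, by 0.5 kcal/mol, which counts as about the same. In these terms the step has a 19.2 kcal/mol barrier in enthalpy above the separated molecules at ωB97M-V/def2-TZVP//B3LYP-D3(BJ)/def2-SVP in the gas phase.

Then free energy, with every vibration still treated as harmonic. Going from electronic energy to free energy (harmonic, 1 atm) at B3LYP-D3(BJ)/def2-SVP in the gas phase raises the barrier, counted from the separated molecules, by 13.3 kcal/mol. The computed step now has a 32.0 kcal/mol barrier in free energy (harmonic, 1 atm) above the separated molecules at ωB97M-V/def2-TZVP//B3LYP-D3(BJ)/def2-SVP in the gas phase.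

In Grimme's treatment, each vibration's entropy lies between that of a harmonic oscillator and that of a free rotor, the softer the vibration the closer to the rotor, while zero-point energy and enthalpy stay harmonic. Going from electronic energy to free energy (low modes after Grimme, 1 atm) at B3LYP-D3(BJ)/def2-SVP in the gas phase raises the barrier, counted from the separated molecules, by 14.4 kcal/mol. The saddle point then carries a 33.1 kcal/mol barrier in free energy (low modes after Grimme, 1 atm) above the separated molecules at ωB97M-V/def2-TZVP//B3LYP-D3(BJ)/def2-SVP in the gas phase.

The standard state is the remaining switch. With harmonic vibrations, changing it gives a 30.2 kcal/mol barrier in free energy (harmonic, 1 M) above the separated molecules at ωB97M-V/def2-TZVP//B3LYP-D3(BJ)/def2-SVP in the gas phase. With the Grimme treatment, the same change gives a 31.2 kcal/mol barrier in free energy (low modes after Grimme, 1 M) above the separated molecules at ωB97M-V/def2-TZVP//B3LYP-D3(BJ)/def2-SVP in the gas phase.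

Now the end of the path. The calculation finds a reaction energy in electronic energy between the minima at the two ends of the path at ωB97M-V/def2-TZVP//B3LYP-D3(BJ)/def2-SVP in the gas phase that comes to -4.2 kcal/mol. The step shows a reaction energy in electronic energy between the minima at the two ends of the path at B3LYP-D3(BJ)/def2-SVP in the gas phase that comes to 2.1 kcal/mol.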